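What does the barrier of this step come to in two kinds of calculation, and what do I allow for on a next step of its class?

Let us read the structures, labels included: `C/[N+:6]([CH2-:7])=[CH:3]\C#N.N#CC[CH:8]=[CH2:1]>>C[N:6]1[CH2:7][CH2:1][C@@H:8](CC#N)[C@H:3]1C#N`. The step drawn here, read from left to right, is a 1,3-dipolar cycloaddition of an azomethine ylide to an alkene.

The ylide is the molecule on the left. Its nitrogen, N6, carries a formal plus charge and a methyl group. N6 is joined to C7, a methylene end with a formal minus charge, and by a double bond to C3. C3 holds one hydrogen and a cyano group, while C7 holds two hydrogens and nothing else. The alkene is the molecule on the right, and its double bond runs between C8 and C1. C1 is an unsubstituted methylene end. C8 holds one hydrogen and a cyanomethyl group, which is a methylene carrying a cyano group. The cyano group of the alkene thus stands one carbon away from C8; that of the ylide sits on C3 itself.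

Now the bonds. Two bonds form. C3-C8 forms between the carbon of the ylide that bears the cyano group and the substituted carbon of the alkene. C7-C1 forms between the two methylene ends. C8-C1 drops to a single bond, and so does C3-N6.

The product is a saturated five-membered ring of one nitrogen and four carbons, and it carries no formal charges. N6 keeps its methyl group. C3 bears its hydrogen and cyano group, C8 its hydrogen and cyanomethyl group; these two neighbours in the ring are now stereocentres, each drawn with a defined configuration.

The geometries come from B3LYP-D3(BJ)/def2-SVP; the barriers, electronic energies in the gas phase, count from the complex of the two partners. The two molecules first bind to a complex that lies 7.6 kcal/mol below them at M06-2X/def2-TZVP; from the separated molecules the saddle point stands at 0.2 kcal/mol: the barriers here count from the complex, where the climb starts. From M06-2X/def2-TZVP to ωB97M-V/def2-TZVP this step's barrier goes from 7.8 kcal/mol to 7.7 kcal/mol: by -0.1 kcal/mol. Over 308 steps of the class, computed alike, that change has a median of -0.3 kcal/mol; its middle eight tenths run from -0.6 kcal/mol to +0.2 kcal/mol: this step lies inside that span. The class's median move, -0.3 kcal/mol, is small: what counts on a next step of this class computed alike is the allowance: the barrier at M06-2X/def2-TZVP with the median added came within 0.5 kcal/mol of the barrier at ωB97M-V/def2-TZVP in eight of ten or more of these steps. For this step too the sum came within the allowance: 7.5 kcal/mol, 0.2 kcal/mol from its barrier at ωB97M-V/def2-TZVP; without the median added the miss is 0.1 kcal/mol; this step is itself among the 308 steps counted.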